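Which groups sit on the reacting atoms of `CN(C)C(=O)[C@@H:5]1[CH2:2][CH2:3][C:1]1=O>>CN(C)C(=O)[CH:5]=[C:1]=O.[CH2:2]=[CH2:3]`? C5 carries one hydrogen and a dimethylamide group, joined through that group's carbonyl carbon, and it is a stereocentre as drawn. C1 carries the ketone oxygen. C2 and C3 are methylene carbons with two hydrogens each.

The step drawn here, read from left to right, is a [2+2] cycloreversion of a cyclobutanone to a ketene and an alkene.

What ring does the reactant hold? Four carbons close it, in the order C5, C2, C3, C1, and C1 is joined back to C5.

Which bonds change? Two bonds break, C5-C2 and C3-C1, on opposite sides of the ring.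

What is new in the products? C5-C1 rises to a double bond, and C1 now bears two double bonds, one to C5 and one to its oxygen, in `CN(C)C(=O)C=C=O`. C2-C3 rises to a double bond in `C=C`.

Gas phase, electronic energies, barriers from the reactant at its lowest located minimum; the geometries come from B3LYP-D3(BJ)/def2-SVP.

This step's barrier is 50.8 kcal/mol at B3LYP-D3(BJ)/def2-SVP and 47.3 kcal/mol at B3LYP-D3(BJ)/def2-TZVP: it moves by -3.5 kcal/mol.

The class's own record, 44 steps computed alike: a median move of -3.5 kcal/mol, eight of ten from -4.3 kcal/mol to -3.1 kcal/mol: this step lies inside that span.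

What carries over to a next step computed alike is the barrier at B3LYP-D3(BJ)/def2-SVP plus the class's median, with an allowance of 0.8 kcal/mol, as an estimate of the barrier at B3LYP-D3(BJ)/def2-TZVP: of the steps counted, eight of ten or more bear that out.

Taken as it is, this step's barrier at B3LYP-D3(BJ)/def2-SVP misses the one at B3LYP-D3(BJ)/def2-TZVP by 3.5 kcal/mol; once the median is added the distance is 0.0 kcal/mol (the sum: 47.3 kcal/mol): within the allowance.

The 44 steps counted include this step.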